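`C[C@@:6]1([CH:1]=O)[CH:5]=[CH:2][CH:4]=[C:9]1c1ccncc1>>C[C:6]1=[CH:5][CH:2]=[CH:4][C@:9]1(c1ccncc1)[CH:1]=O`

`C[C@@:6]1([CH:1]=O)[CH:5]=[CH:2][CH:4]=[C:9]1C1CCCC1>>C[C:6]1=[CH:5][CH:2]=[CH:4][C@:9]1(C1CCCC1)[CH:1]=O`

The two reactions shown share their class: either one, taken from left to right as drawn, is a [1,5]-sigmatropic shift of an acyl group around a cyclopentadiene ring.

The single change between the two structures is the group on C9: a 4-pyridyl ring in the 4-pyridyl member and a cyclopentyl ring in the cyclopentyl member. Each reaction has one molecule on the left-hand side and one on the right-hand side, made of the same atoms. Each of these molecules holds one five-membered carbon ring carrying a formyl group, a methyl group and the changed group. On the left-hand side, C6 is the saturated ring carbon, bearing the methyl group and the formyl carbon C1, and C9 is a double-bonded ring carbon bearing the changed group. On the right-hand side, C9 is the saturated ring carbon, bearing the changed group and C1, and C6 is a double-bonded ring carbon bearing the methyl group. The right-hand side has the new bond C1-C9, and C1-C6 is gone. C6-C5 and C4-C2 each rise to a double bond; C9-C4 and C2-C5 each drop to a single bond. The changed group stays on C9 on both sides, so it sits on an atom whose bonds change: C9 is an end of C1-C9 and of C9-C4. It also sits next to C6, the ring neighbour of C9 and an end of C1-C6 and C6-C5.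

Neither the kind of energy nor the level changes: each number is an electronic reaction energy at B3LYP-D3(BJ)/def2-SVP; reactants and products keep their gas-phase structures, and the solvent model is applied to these in a single-point calculation; two reaction energies within 1.0 kcal/mol of each other are too close to call; otherwise the more negative one is named as the lower; either member's reaction energy is a difference between the reactant and the product, each at its lowest located minimum: right-hand side less left-hand side.

The reaction energies in the gas phase are 4.8 kcal/mol (the 4-pyridyl member) and -0.9 kcal/mol (the cyclopentyl member): a difference of 5.7 kcal/mol, and the cyclopentyl member lies lower.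

In a conductor-like polarizable continuum model of acetonitrile the 4-pyridyl member shows a reaction energy of 4.8 kcal/mol, the cyclopentyl member one of -0.9 kcal/mol; the cyclopentyl member's reaction energy is the lower of the two, by 5.7 kcal/mol.

On paper, the cyclopentyl member's reaction forwards and the 4-pyridyl member's backwards add up to an exchange, whose energy is the cyclopentyl member's reaction energy less the 4-pyridyl member's.

The 4-pyridyl member's reaction energy shifts by 0.0 kcal/mol between the gas phase and the conductor-like model of acetonitrile; the cyclopentyl member's shifts by 0.0 kcal/mol; the difference is -5.7 kcal/mol both times: unchanged to the tenth.

In this class, where 126 pairs of 121 reactions are counted, a reaction energy shifts by 0.3 kcal/mol in the median, a difference by 0.2 kcal/mol (sizes only); eight in ten differences change by 0.6 kcal/mol at most; 60 pairs can be ranked in the gas phase, and in the conductor-like model of acetonitrile the ranking is unchanged in 53, reversed in none and lost, as too close, in 7; this pair is part of that count.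

Looking ahead to the next pair of this class, the difference in the conductor-like model of acetonitrile can be put equal to the one in the gas phase, a rule that is off by 0.6 kcal/mol or less eight times out of ten; in 53 of the 60 ranked pairs the lower member stays the same; single reaction energies are shifted more, but less than twice as much: 0.3 kcal/mol against 0.2 kcal/mol in the median; agreement between the two settings is counted; the accuracy of the continuum model is a separate matter.

The rule holds exactly here: the difference is the same to the tenth at both settings; in the gas phase as in the conductor-like model of acetonitrile, the lower reaction energy belongs to the cyclopentyl member.

How often such an estimate holds was counted on some computed cases of the class; for further cases it may hold less often.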